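For `Oc1ccc([C:6](=[CH2:9])/[CH:1]=[CH:3]\[CH3:2])cc1>>Oc1ccc(/[C:6]([CH3:9])=[CH:1]/[CH:3]=[CH2:2])cc1`, H2-C9 has to form and H2-C2 has to break: how high is the barrier of this step, and where does it stand in its class?

As drawn, from left to right, this step is a [1,5]-sigmatropic hydrogen shift.

The reactant `[CH2:9]=[C:6](/[CH:1]=[CH:3]\[CH3:2])c1ccc(O)cc1` is a conjugated diene on a chain of five carbons, in the order C9, C6, C1, C3, C2, with a para-hydroxyphenyl group on the chain. The double bonds of the diene are C6-C9 and C3-C1, and the single bond C1-C6 joins them. C9 is a methylene end with two hydrogens. C6 bears no hydrogen: beyond C9 and C1 it carries the para-hydroxyphenyl group, a six-membered benzene ring with the hydroxy group opposite the point of attachment. C1 and C3 bear one hydrogen each. C2 is a methyl group, and H2 is one of its three hydrogens. The drawing places C6 and C2 on the same side of the double bond between C3 and C1.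

The migrating atom H2 passes from C2 to C9, so both ends of its path are carbon atoms. H2-C9 forms and H2-C2 breaks. In the same step, C2-C3 rises to a double bond, C1-C6 rises to a double bond, C3-C1 drops to a single bond and C6-C9 drops to a single bond.

The product `[CH2:2]=[CH:3]/[CH:1]=[C:6](\[CH3:9])c1ccc(O)cc1` is a conjugated diene with the new double bonds C2-C3 and C1-C6. C2 is now a methylene end, and C9 is a methyl group on C6. The drawing places C9 and C3 on the same side of C1-C6, with the para-hydroxyphenyl group on the opposite side.

Counted from the reactant at its lowest located minimum: electronic energies, gas phase, geometries from B3LYP-D3(BJ)/def2-SVP throughout.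

The barrier of this step: 31.5 kcal/mol at B3LYP/def2-SVP; 32.1 kcal/mol at B3LYP-D3(BJ)/def2-SVP; the move, +0.6 kcal/mol.

The 502 steps of its class computed alike show -1.2 kcal/mol in the median for that change, eight of ten between -2.9 kcal/mol and +0.6 kcal/mol: this step lies at the upper edge of that span.

In eight of ten or more of these steps the class's median, added to the barrier at B3LYP/def2-SVP, gave the barrier at B3LYP-D3(BJ)/def2-SVP to within 1.8 kcal/mol: on a next step of the class computed alike allow for that much.

Tried on this step: 30.3 kcal/mol expected, 32.1 kcal/mol found at B3LYP-D3(BJ)/def2-SVP: off by 1.8 kcal/mol, inside the allowance.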